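Question: which bonds have to be made and broken in `[BH3-:3][NH3+:7].C[C:6](C)=[N:4]c1cccnc1>>[BH2:3][NH2:7].C[CH:6](C)[NH:4]c1cccnc1`, what sits at the reacting atoms, and what is the barrier of this step?

The step drawn here, read from left to right, is a transfer of two hydrogens from an amine borane to an imine.

H7-N4 and H3-C6 are the bonds to be made; H7-N7 and B3-H3 are the bonds to be broken. H7 passes from N7 to N4, and H3 passes from B3 to C6. The amine borane `[BH3-:3][NH3+:7]` has B3 joined to N7, with three hydrogens on each of these atoms, H3 among those on B3 and H7 among those on N7. B3 carries a formal negative charge and N7 a formal positive charge. The imine `C[C:6](C)=[N:4]c1cccnc1` has a double bond between C6 and N4. C6 bears two methyl groups, and N4 bears a pyridine ring through one of its ring carbons. That ring is six-membered, and one ring carbon lies between the point of attachment and the ring nitrogen. C6-N4 drops to a single bond in the amine `C[CH:6](C)[NH:4]c1cccnc1`, where C6 carries the former H3 and N4 carries the former H7. The other product, `[BH2:3][NH2:7]`, has two hydrogens on B3, two on N7, and no formal charges.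

All barriers rest on electronic energies from B3LYP-D3(BJ)/def2-SVP; a solvent model enters by single points alone, on the geometries optimised in the gas phase; every barrier is taken from the separated molecules. For this step the calculation gives a barrier of 5.6 kcal/mol in the gas phase and of 11.6 kcal/mol in a conductor-like polarizable continuum model of toluene, and the shift is +6.0 kcal/mol. Looking at all 117 counted steps of this class, the same change of medium shifts the barrier by +5.2 kcal/mol in the median, and by +3.7 kcal/mol to +6.1 kcal/mol in eight of ten; this step, itself counted, lies within that span. Turning to a further step of this class, add 5.2 kcal/mol to the value in the gas phase, and the result estimates that step's barrier in the conductor-like model of toluene, plus or minus 1.5 kcal/mol, the farthest that the span runs from its median; that margin is on the change of medium alone. Carried out on this step, the rule gives 5.6 kcal/mol plus 5.2 kcal/mol, that is 10.8 kcal/mol, while the conductor-like model of toluene gives 11.6 kcal/mol, so that 0.8 kcal/mol lies between the two, inside the margin; with nothing added the gap would be 6.0 kcal/mol.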